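The bonds to make in `FC(F)[C:9]#[N+:1][S-:6].CN(c1ccccc1)[C:2]#[N:5]>>CN(c1ccccc1)[c:2]1[s:6][n:1][c:9](C(F)F)[n:5]1` are C9-N5 and S6-C2. We read the left side carefully. S6 sits on N1 with a formal negative charge, N1 bears the formal positive charge and is triple-bonded to C9, and C9 carries the difluoromethyl group. In the partner, C2 is triple-bonded to N5, and C2 carries a nitrogen with a methyl group and a phenyl ring. Nothing is drawn as breaking: C9-N1 and N5-C2 stay in the product, each drawn triple on the left and as a ring bond on the right. The product carries a five-membered ring. In it, S6 is bonded to N1 and C2, and N5 is bonded to C9 and C2.

The step drawn here, read from left to right, is a 1,3-dipolar cycloaddition of a nitrile sulfide to a nitrile.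

The saddle point of this step and the minima on both sides are optimised at B3LYP-D3(BJ)/def2-SVP, and every other level we write on the board is a single point on those geometries. That leaves us three questions. How high does the saddle point stand above the separated molecules at each level? How far does each of those numbers lie from the number at the geometry's own level? And what reaction energy belongs to each level?

What follows is electronic energy at B3LYP-D3(BJ)/def2-SVP in the gas phase wherever nothing else is named, with each barrier counted from the separated molecules. Our column on the board opens with a barrier of 2.3 kcal/mol in electronic energy above the separated molecules at B3LYP-D3(BJ)/def2-SVP in the gas phase. Beneath it we write a barrier of 10.0 kcal/mol in electronic energy above the separated molecules at B3LYP/6-31G(d)//B3LYP-D3(BJ)/def2-SVP in the gas phase. The next entry is a barrier of 8.6 kcal/mol in electronic energy above the separated molecules at M06-2X/def2-TZVP//B3LYP-D3(BJ)/def2-SVP in the gas phase. Then comes a barrier of 6.4 kcal/mol in electronic energy above the separated molecules at ωB97M-V/def2-TZVP//B3LYP-D3(BJ)/def2-SVP in the gas phase. For the final level on the board the saddle point gets two entries, a barrier of 1.8 kcal/mol in electronic energy above the separated molecules at PBE0-D3(BJ)/def2-SVP//B3LYP-D3(BJ)/def2-SVP in the gas phase and a barrier of 13.9 kcal/mol in electronic energy above the complex of the two partners at PBE0-D3(BJ)/def2-SVP//B3LYP-D3(BJ)/def2-SVP in the gas phase. The depth of the complex is no sharp number here: in a double-zeta basis close partners borrow each other's basis functions, and that lowers both the complex and the transition state by a few kcal/mol against the separated molecules.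

Now we draw a second column for the reaction energies and keep the same order of levels. It opens with a reaction energy of -65.4 kcal/mol in electronic energy between the separate, relaxed molecules of the two sides at B3LYP-D3(BJ)/def2-SVP in the gas phase. Beneath it we write a reaction energy of -57.6 kcal/mol in electronic energy between the separate, relaxed molecules of the two sides at B3LYP/6-31G(d)//B3LYP-D3(BJ)/def2-SVP in the gas phase. The next entry is a reaction energy of -65.8 kcal/mol in electronic energy between the separate, relaxed molecules of the two sides at M06-2X/def2-TZVP//B3LYP-D3(BJ)/def2-SVP in the gas phase. Then comes a reaction energy of -71.6 kcal/mol in electronic energy between the separate, relaxed molecules of the two sides at ωB97M-V/def2-TZVP//B3LYP-D3(BJ)/def2-SVP in the gas phase. The column closes with a reaction energy of -75.6 kcal/mol in electronic energy between the separate, relaxed molecules of the two sides at PBE0-D3(BJ)/def2-SVP//B3LYP-D3(BJ)/def2-SVP in the gas phase.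

We return to the first column and take up the second question, line by line, against the entry at the geometry's own level. On the second line, going from B3LYP-D3(BJ)/def2-SVP to B3LYP/6-31G(d)//B3LYP-D3(BJ)/def2-SVP, in electronic energy in the gas phase, raises the barrier, counted from the separated molecules, by 7.7 kcal/mol. On the third line, going from B3LYP-D3(BJ)/def2-SVP to M06-2X/def2-TZVP//B3LYP-D3(BJ)/def2-SVP, in electronic energy in the gas phase, raises the barrier, counted from the separated molecules, by 6.3 kcal/mol. On the fourth line, going from B3LYP-D3(BJ)/def2-SVP to ωB97M-V/def2-TZVP//B3LYP-D3(BJ)/def2-SVP, in electronic energy in the gas phase, raises the barrier, counted from the separated molecules, by 4.1 kcal/mol. And on the final line, going from B3LYP-D3(BJ)/def2-SVP to PBE0-D3(BJ)/def2-SVP//B3LYP-D3(BJ)/def2-SVP, in electronic energy in the gas phase, moves the barrier, counted from the separated molecules, by 0.5 kcal/mol, which counts as about the same.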